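The reaction as drawn is `N/[N:7]=[C:8](\N)[C:4](=[O:6])[NH:1]N>>N[N:7]([C:8](N)=[C:4]=[O:6])[NH:1]N`, and the groups beside its reacting atoms can be read straight off it: an amino group on N7, an amino group on C8, and an amino group on N1, which also carries one hydrogen. This step is classed by the bonds that change in it: a nitrogen-nitrogen bond forms, a carbon-nitrogen bond breaks, a carbon-carbon single bond becomes a double bond and a carbon-nitrogen double bond becomes a single bond; the other members are steps that start from one molecule, taken from a public data set and computed anew, that share this pattern. The sorting looks at the changing bonds and at which of them share an atom, at nothing beyond in the molecule; the members hold up to 9 non-hydrogen atoms. The reactant has no ring. C8 holds its amino group, a double bond to N7 and a single bond to the carbonyl carbon C4. C4 holds the carbonyl oxygen O6 and N1, the nitrogen of a hydrazide group. In this step N1-C4 breaks and N1-N7 forms, which moves the hydrazide nitrogen from carbon to nitrogen. C8-N7 drops to a single bond, and C4-C8 rises to a double bond. At the saddle point four of the five labelled atoms form a ring, and the other one lies outside it. The product is a ketene: C4 now bears double bonds to C8 and O6 and nothing else. C8 bears its amino group and N7. N7 bears its amino group, C8 and N1, which puts four nitrogen atoms in a row. The geometries come from B3LYP-D3(BJ)/def2-SVP; the barriers, electronic energies in the gas phase, count from the minimum at the reactant end of the path. At M06-2X/def2-TZVP this step's barrier is 86.8 kcal/mol, at ωB97M-V/def2-TZVP 85.2 kcal/mol: a move by -1.6 kcal/mol. The 67 steps of its class computed alike show -1.4 kcal/mol in the median for that change, eight of ten between -2.2 kcal/mol and -0.8 kcal/mol: this step lies inside that span. For a next step computed alike expect the barrier at ωB97M-V/def2-TZVP within 0.8 kcal/mol of its barrier at M06-2X/def2-TZVP plus the class's median: eight of ten or more of the counted steps lay inside. Taken as it is, this step's barrier at M06-2X/def2-TZVP misses the one at ωB97M-V/def2-TZVP by 1.6 kcal/mol; adding the median gives 85.4 kcal/mol and leaves 0.2 kcal/mol: within the allowance. The 67 steps counted include this step.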